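The bonds to make in `[CH2:6]=[S+:2][O-:9].C[C:5]#[CH:1]>>C[C:5]1=[CH:1][CH2:6][S:2][O:9]1` are C6-C1 and O9-C5, and the drawing shows no bond that has to be broken outright. The step drawn here, read from left to right, is a 1,3-dipolar cycloaddition of a sulfine (a thiocarbonyl oxide) to an alkyne. Two small molecules stand on the left. The sulfine `[CH2:6]=[S+:2][O-:9]` is a chain of three heavy atoms: the methylene carbon C6 is double-bonded to S2, S2 carries a formal plus charge, and O9 carries a formal minus charge. The alkyne `[CH:1]#[C:5]C` is propyne, with its triple bond between C5 and C1. A methyl group sits on C5, and C1 is the alkyne end with one hydrogen. One molecule stands on the right, `C[C:5]1=[CH:1][CH2:6][S:2][O:9]1`, a five-membered ring of C5, C1, C6, S2 and O9 with neither formal charge left. C6-S2 drops to a single bond. The triple bond C1-C5 drops to a double bond, and this double bond lies in the ring.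

Energies, geometries and harmonic frequencies alike come from B3LYP-D3(BJ)/def2-SVP, gas phase; in this class two molecules become one; both reaction energies are differences between the separate, relaxed molecules of the two sides, product side less reactant side; free energies are for ideal gases at 298.15 K, each species at 1 atm. The correction of this step is +16.3 kcal/mol: its reaction energy is -66.3 kcal/mol in electronic energy and -50.0 kcal/mol in free energy. By itself the entropy term is +12.5 kcal/mol: of two molecules' translation and rotation only one molecule's is left in the product; the remaining +3.8 kcal/mol of the correction comes from zero-point energy and thermal enthalpy. Whatever the class, over 22,021 computed steps in which two molecules become one, the largest with 28 non-hydrogen atoms, around a median of +18.1 kcal/mol, four in five of the corrections lie from +16.1 kcal/mol to +19.7 kcal/mol; without a class to go by, the estimate is the electronic reaction energy plus 18.1 kcal/mol, give or take 2.0 kcal/mol. The margin is too narrow for some kinds of joining, though, whose correction is only about 15 kcal/mol. Within the class, over 679 counted steps, the correction has its median at +17.8 kcal/mol; +16.3 kcal/mol to +19.2 kcal/mol holds four of five; the step told here stands at the lower end of that range. The reaction energy in free energy of a further step of this class is estimated by its electronic reaction energy plus 17.8 kcal/mol, the margin being 1.5 kcal/mol (how far that range reaches from its median); the margins told here describe the correction's spread, not the reaction energy's accuracy. The coarser rule, worked on this step, gives -48.2 kcal/mol where the calculation has -50.0 kcal/mol: 1.8 kcal/mol apart, inside the coarser rule's margin of 2.0 kcal/mol. With the class known, -66.3 kcal/mol plus 17.8 kcal/mol comes to -48.5 kcal/mol, which leaves 1.5 kcal/mol to the computed -50.0 kcal/mol, inside the class's margin of 1.5 kcal/mol; of the two the class's rule lands nearer. A basis as small as def2-SVP describes oxidised sulfur poorly. With the geometries unchanged, a better level, ωB97M-V/def2-TZVP, gives this step an electronic reaction energy of -53.4 kcal/mol.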